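`C[C:9]#[N+:5][C-:6](c1ccc(Cl)cc1)[CH:4]=[CH2:2]`

Which of the bonds C9-C2, C9-N5, C6-C4 and C4-C2 have to be made, and which broken? Read them off the reaction as drawn: `C[C:9]#[N+:5][C-:6](c1ccc(Cl)cc1)[CH:4]=[CH2:2]>>C[C:9]1=[N:5][C:6](c2ccc(Cl)cc2)=[CH:4][CH2:2]1`. The step drawn here, read from left to right, is a 1,5-electrocyclisation of a C-vinyl nitrile ylide.

Start on the left. You have an open chain, and the atoms to follow run C9, N5, C6, C4, C2. C9 carries a methyl group and is drawn with a triple bond to N5, which bears the formal plus charge. N5 is joined by a single bond to C6, and C6 bears the formal minus charge along with a para-chlorophenyl group. C6 is also joined by a single bond to C4. C4 has one hydrogen and a double bond to C2, and C2 is a methylene end with two hydrogens.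

What has to happen to close this chain? The two ends, C9 and C2, have to meet. C9-C2 is the one bond that forms, and it closes a five-membered ring. Which bond is broken outright? None: every pair of atoms joined on the left is still joined on the right. The other changes are changes of drawn bond order. C4-C2 drops to a single bond, C6-C4 rises to a double bond, and C9-N5, triple on the left, is drawn as a double bond on the right.

And the charges? The product is drawn with none. The methyl group stays on C9 and the para-chlorophenyl group on C6, and C2 is now a ring methylene group between C4 and C9.

Both barriers are electronic energies in the gas phase, counted from the reactant at its lowest located minimum, on geometries from B3LYP-D3(BJ)/def2-SVP. -0.7 kcal/mol: by so much this step's barrier moves from B3LYP/def2-SVP, 12.1 kcal/mol, to B3LYP-D3(BJ)/def2-SVP, 11.4 kcal/mol. In its class, 39 steps computed alike, the same change comes to -0.8 kcal/mol in the median and to between -1.5 kcal/mol and -0.2 kcal/mol in eight of ten: this step lies inside that span. The barrier at B3LYP/def2-SVP with the class's median added came within 0.7 kcal/mol of the barrier at B3LYP-D3(BJ)/def2-SVP in eight of ten or more of these steps: allow for as much on a next step of the class. This step's own sum, 11.3 kcal/mol, misses its barrier at B3LYP-D3(BJ)/def2-SVP by 0.1 kcal/mol: within the allowance; taken as it is, the barrier at B3LYP/def2-SVP misses that at B3LYP-D3(BJ)/def2-SVP by 0.7 kcal/mol; this step is itself among the 39 steps counted.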